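Notes to self, starting from the bonds in `O=[C:9]1[CH2:2][C@:3](c2ccccc2)(c2ccccc2Cl)[O:1]1>>O=[C:9]=[O:1].Clc1ccccc1[C:3](c1ccccc1)=[CH2:2]`: C2-C9 breaks, C3-O1 breaks, C2-C3 rises to a double bond and O1-C9 rises to a double bond. The ring as drawn has four atoms: O1, C9, C2 and C3. C9 carries the carbonyl oxygen, C2 is the methylene carbon, and C3 carries a phenyl ring and an ortho-chlorophenyl ring. O1, C9 and the carbonyl oxygen end up in `O=C=O`; C2 and C3 end up in `[CH2:2]=[C:3](c1ccccc1)c1ccccc1Cl`, with both aryl rings still on C3.

As drawn, from left to right, this step is a loss of carbon dioxide from a beta-lactone ([2+2] cycloreversion to an alkene).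

The saddle point and the minima on both sides were optimised at B3LYP-D3(BJ)/def2-SVP in the gas phase. Every other level in these notes is a single point on those geometries. Open questions for later me: how high is the barrier at each level? What reaction energy goes with it? How far do the numbers differ from one level to the next?

For all of this, energies are given in electronic energy at B3LYP-D3(BJ)/def2-SVP in the gas phase, unless something else is named, and a barrier is counted from the reactant at its lowest located minimum. The calculation arrives at a barrier in electronic energy above the reactant at its lowest located minimum at B3LYP-D3(BJ)/def2-SVP in the gas phase that comes to 30.9 kcal/mol. For the overall step there is a reaction energy of -10.7 kcal/mol in electronic energy between the separate, relaxed molecules of the two sides at B3LYP-D3(BJ)/def2-SVP in the gas phase.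

Now the single points, one name at a time. The first one shares its stem with the level of the geometry. Here the step shows a barrier in electronic energy above the reactant at its lowest located minimum at B3LYP/6-31G(d)//B3LYP-D3(BJ)/def2-SVP in the gas phase that comes to 31.2 kcal/mol. Its overall balance is a reaction energy of -14.4 kcal/mol in electronic energy between the separate, relaxed molecules of the two sides at B3LYP/6-31G(d)//B3LYP-D3(BJ)/def2-SVP in the gas phase. Against the starting numbers, going from B3LYP-D3(BJ)/def2-SVP to B3LYP/6-31G(d)//B3LYP-D3(BJ)/def2-SVP, in electronic energy in the gas phase, moves the barrier, counted from the reactant at its lowest located minimum, by 0.3 kcal/mol, which counts as about the same.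

The next single point keeps the basis set of the last one under a new name. This single point puts the step at a barrier in electronic energy above the reactant at its lowest located minimum at M06-2X/6-31G(d)//B3LYP-D3(BJ)/def2-SVP in the gas phase that comes to 41.6 kcal/mol. The two sides then stand apart by a reaction energy of -5.7 kcal/mol in electronic energy between the separate, relaxed molecules of the two sides at M06-2X/6-31G(d)//B3LYP-D3(BJ)/def2-SVP in the gas phase. Written as a shift, going from B3LYP-D3(BJ)/def2-SVP to M06-2X/6-31G(d)//B3LYP-D3(BJ)/def2-SVP, in electronic energy in the gas phase, raises the barrier, counted from the reactant at its lowest located minimum, by 10.7 kcal/mol.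

One single point is left, with a basis set of its own. The saddle point now comes with a barrier in electronic energy above the reactant at its lowest located minimum at ωB97X-D/6-311+G(d,p)//B3LYP-D3(BJ)/def2-SVP in the gas phase that comes to 36.1 kcal/mol. The overall step has a reaction energy of -11.4 kcal/mol in electronic energy between the separate, relaxed molecules of the two sides at ωB97X-D/6-311+G(d,p)//B3LYP-D3(BJ)/def2-SVP in the gas phase. And as a shift, going from B3LYP-D3(BJ)/def2-SVP to ωB97X-D/6-311+G(d,p)//B3LYP-D3(BJ)/def2-SVP, in electronic energy in the gas phase, raises the barrier, counted from the reactant at its lowest located minimum, by 5.2 kcal/mol.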